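The bonds to be made and broken, named by atom label, can all be read off this drawing: `Fc1ccc([N:9]=[N+:6]=[N-:1])cc1.C1[CH:4]=[CH:3]1>>Fc1ccc([N:9]2[N:6]=[N:1][C@@H:3]3C[C@H:4]23)cc1`. The step drawn here, read from left to right, is a 1,3-dipolar cycloaddition of an azide to an alkene.

Two bonds have to be made: N9-C4 and N1-C3. Neither side of the arrow shows a bond cut outright. N9-N6 drops to a single bond, and C4-C3 drops to a single bond.

The azide is a chain of three nitrogens on a benzene ring. N9 is bonded to that ring, N6 is the middle nitrogen and carries a formal plus charge, and N1 is the end nitrogen and carries a formal minus charge. The benzene ring has one other substituent, a fluorine para to N9.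

The alkene is cyclopropene, a three-membered carbon ring. C3 and C4 are the two ends of its double bond, and each bears one hydrogen. The third ring atom is a methylene carbon joined to both of them. The reacting carbons carry no substituent outside that small ring.

New in the product is a ring of three nitrogens and two carbons, fused to the three-membered carbon ring through C4-C3. N9 now bears the aryl group, N6 and C4. N1 and N6 are drawn with a double bond on both sides of the arrow, and the formal charges are gone. C3 and C4 each bear a nitrogen, a hydrogen and the methylene carbon, and both are drawn as stereocentres.

The geometries come from B3LYP-D3(BJ)/def2-SVP; the barriers, electronic energies in the gas phase, count from the separated molecules. From M06-2X/def2-TZVP to ωB97M-V/def2-TZVP this step's barrier goes from 16.5 kcal/mol to 14.3 kcal/mol: by -2.2 kcal/mol. That move has a median of -2.4 kcal/mol in its class (443 steps computed alike) and runs from -2.7 kcal/mol to -1.9 kcal/mol in eight of ten: this step lies inside that span. For a next step of this class computed alike: add the class's median to the barrier at M06-2X/def2-TZVP and allow for 0.5 kcal/mol: so near the sum came to the barrier at ωB97M-V/def2-TZVP in eight of ten or more of these steps. On this step itself 16.5 kcal/mol with the median added gives 14.1 kcal/mol, 0.2 kcal/mol from the 14.3 kcal/mol at ωB97M-V/def2-TZVP: within that allowance.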